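In the imine `[CH3:6][C:1]1=[C:8](/[CH:7]=[N:3]/c2ccoc2)CCC1`, N3 carries a furan ring through a ring carbon that is not adjacent to the ring oxygen, and its double bond runs to C7, a carbon with one hydrogen. C7 is attached to C8 of a cyclopentene ring, and C8 is double-bonded to C1, the ring carbon that bears the methyl group C6; H6 is one of the three hydrogens of that methyl group. The step as drawn is `c1cc(/[N:3]=[CH:7]/[C:8]2=[C:1]([CH3:6])CCC2)co1>>c1cc([NH:3]/[CH:7]=[C:8]2/CCC[C:1]2=[CH2:6])co1`. The step drawn here, read from left to right, is a [1,5] sigmatropic shift of hydrogen from a methyl group, cis to the imine carbon and facing the lone pair of nitrogen, to the nitrogen of a 1-azadiene, giving a dienamine. The H6-C6 bond breaks and the H6-N3 bond forms. C6-C1 rises to a double bond, C7-N3 drops to a single bond, C8-C7 rises to a double bond and C1-C8 drops to a single bond. The dienamine `[CH2:6]=[C:1]1CCC/[C:8]1=[CH:7]/[NH:3]c1ccoc1` has two new carbon-carbon double bonds, each leaving the ring from one of two neighbouring ring atoms: one ends in the terminal methylene C6 on C1, the other in C7 on C8. N3 now bears the former H6, C7 and the furan ring. Gas phase, electronic energies, barriers from the reactant at its lowest located minimum; the geometries come from B3LYP-D3(BJ)/def2-SVP. +4.3 kcal/mol: by so much this step's barrier moves from B3LYP-D3(BJ)/def2-SVP, 29.4 kcal/mol, to ωB97M-V/def2-TZVP, 33.7 kcal/mol. The class's own record, 193 steps computed alike: a median move of +4.1 kcal/mol, eight of ten from +3.4 kcal/mol to +4.7 kcal/mol: this step lies inside that span. For a next step computed alike expect the barrier at ωB97M-V/def2-TZVP within 0.7 kcal/mol of its barrier at B3LYP-D3(BJ)/def2-SVP plus the class's median: eight of ten or more of the counted steps lay inside. The bare distance between this step's two barriers is 4.3 kcal/mol; the sum comes to 33.5 kcal/mol with the median, 0.2 kcal/mol away: within the allowance. This step is not among the 193 steps counted.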